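The bonds that have to be made and broken can be read straight off the drawing: `COC(=O)[C:8]1=[C:5](Br)[N:6](C)[C:10](=[O:3])[C:7]1=[O:2]>>COC(=O)[C:8](/[C:5](Br)=[N:6]/C)=[C:7]=[O:2].[C-:10]#[O+:3]`. Two bonds break, N6-C10 and C10-C7, and both end at C10. No new bond forms between atoms that start apart; the rest of the work is done by bonds that are already there and change their order. The reactant is a five-membered ring of C8, C5, N6, C10 and C7. C8 and C5 share the ring double bond. C5 carries the bromine, N6 carries a methyl group, and C8 carries the methyl ester group. C10 and C7 are neighbouring carbonyl carbons, with O3 on C10 and O2 on C7.

Cut N6-C10 and C10-C7 and C10 leaves the ring with O3 as carbon monoxide, `[C-:10]#[O+:3]`. The ring is open now, and what remains is the chain `C/[N:6]=[C:5](\Br)[C:8](=[C:7]=[O:2])C(=O)OC`. Each cut leaves an end to be tidied up, and the product as drawn shows how. N6 has lost C10, and N6-C5 rises to a double bond. C7 has lost C10 as well, and C7-C8 rises to a double bond. C8-C5 drops to a single bond, so the ring double bond is gone. C10-O3 rises to a triple bond. C8, C7 and O2 now make up a ketene end, and C5, with its bromine, is the carbon of a carbon-nitrogen double bond to N6, whose methyl group stays in place. The ester group stays on C8 and none of its bonds changes. One molecule goes in and two come out, all in the same step.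

No structure was relaxed in a solvent: each number there rests on single points at the gas-phase geometries and is set against the gas phase; energies are electronic, at B3LYP-D3(BJ)/def2-SVP, the barrier counted from the minimum at the reactant end of the path; 0.5 kcal/mol or less counts as about the same. For this ring opening the calculation finds a barrier of 41.0 kcal/mol in the gas phase. Acetonitrile raises the barrier by 4.9 kcal/mol in the conductor-like model and raises it by 5.9 kcal/mol in SMD. Toluene raises the barrier by 2.7 kcal/mol in the conductor-like model and raises it by 3.9 kcal/mol in SMD. Of the two solvents in the conductor-like model, acetonitrile gives the higher barrier, by 2.2 kcal/mol. Charges are IAO charges. The labelled atoms are the ring atoms C8, C5, N6, C10 and C7 with the oxygens O2 and O3: N6-C10 and C10-C7 break, N6-C5 and C7-C8 rise to double bonds, C8-C5 drops to a single bond, C10-O3 rises to a triple bond, and C7-O2 is drawn double on both sides. At the transition state the labelled atoms bear 0.13 e less charge, signs aside, than at the reactant end of the path. Of every 100 steps computed alike whose labelled atoms bear over 0.10 e less charge, signs aside, at the transition state, acetonitrile in the conductor-like model lowers the barrier in 31, leaves it about the same in 36 and raises it in 33: this step is one of the 33 with the higher barrier; in SMD acetonitrile raises this step's barrier.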